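The bonds to be made and broken are named by the atom labels of the reaction as drawn, `CC(N)[C:7](=[O:9])[CH:8](C)[OH:3]>>CC(N)[CH:7]([OH:9])[C:8](C)=[O:3]`. Sorted by what happens to the bonds, this step stands with steps that start from one molecule, from two public data sets, recomputed at one level, in which likewise a carbon-hydrogen bond forms, a hydrogen-oxygen bond forms, a carbon-hydrogen bond breaks, a hydrogen-oxygen bond breaks, a carbon-oxygen single bond becomes a double bond and a carbon-oxygen double bond becomes a single bond. The sorting looks at the changing bonds and at which of them share an atom, at nothing beyond in the molecule; the members hold up to 10 non-hydrogen atoms. The reactant is an open chain of five carbon atoms with three heteroatoms on it. C7, the middle carbon of the chain, is a carbonyl carbon, doubly bonded to O9. One neighbour of C7 is C8, which bears a methyl group, the hydrogen H8 and a hydroxyl group made of O3 and H3. The other neighbour of C7 is an unlabelled carbon bearing an amino group, a methyl group and a hydrogen. Two bonds break, C8-H8 and O3-H3, and two form, C7-H8 and O9-H3. C7-O9 drops to a single bond and C8-O3 rises to a double bond. At the saddle point the reacting atoms C7, O9, H3, O3, C8 and H8 form a ring of six atoms. In the product, C8 is the carbonyl carbon, bearing O3 and the methyl group at the end of the chain, and C7 bears the former H8 and a new hydroxyl group of O9 and the former H3, between the carbonyl carbon and the carbon that carries the amino group. The two barriers are taken from the minimum at the reactant end of the path; one level serves throughout, B3LYP-D3(BJ)/def2-SVP in the gas phase, for geometries and harmonic frequencies too; in this class one molecule passes through the saddle point. A barrier with zero-point energy is the electronic barrier plus the change in the energy that vibrations retain at absolute zero. For this step the calculation gives 38.8 kcal/mol in electronic energy and 35.2 kcal/mol with zero-point energy: its correction is -3.6 kcal/mol. 76 of this class's steps give a median correction of -4.2 kcal/mol; their middle four fifths span -5.1 kcal/mol to -3.3 kcal/mol; the step told here lies inside that range. To estimate a further step of this class, take 4.2 kcal/mol off its electronic barrier and expect to be within 0.9 kcal/mol, as for at least four in five counted steps. Checked on this step itself: 34.6 kcal/mol from the rule, 35.2 kcal/mol from the calculation, a distance of 0.6 kcal/mol, inside the margin.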